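Bonds first, on this step: `[Au+:1]<-1(<-[C:3](#[C:4]1c1c([NH2:2])ccc(c1)-c1[nH]nc2-c(c(N)nn2)c1-c1ccc(cc1)N)C)<-[P:5](c1ccccc1)(c1ccccc1)c1ccccc1>>[Au:1](<-[P:5](c1ccccc1)(c1ccccc1)c1ccccc1)[C:4]1=[C:3](C)[NH2+:2]c2ccc(-c3c(-c4ccc(N)cc4)c4c(nnc-4n[nH]3)N)cc12`. In the drawing C3-N2 forms, and Au1-C3 breaks. The step is the closure of a five-membered ring by a neighbouring heteroatom on a gold-bound alkyne. An arrow in the drawing shows a ligand atom that lends electrons to the metal, and neighbouring carbons with arrows are held side-on as one unit. OrbMol v2 (a neural network potential) yielded energies and coordinates. At the start Au1 holds triphenylphosphine. The alkyne, with a methyl group on C3 and an aniline ring on C4, sits on the same metal. N2 is the amino nitrogen of that aniline, on the ring carbon next to the one carrying C4. The same ring also carries a fused pair of nitrogen rings, which hold an amino group and an aminophenyl group. This is one step of the cycle, from a complex treated as formed. The system is a singly charged cation, taken without a counterion. After the step, the new ring holds C3 and C4 joined by a double bond, with Au1 on C4 and both hydrogens still on N2.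

How far in has N2 come at the top of the barrier, and has Au1 let go of C3 by then? At the top of the barrier C3-N2 is 2.31 Å, in the final form 1.53 Å. At the top of the barrier Au1-C3 is 2.90 Å; it is 2.30 Å in the starting form and 3.17 Å in the final form. Does Au1 stay on C4 through the turn? At the top of the barrier Au1-C4 reads 2.11 Å; it is 2.28 Å in the starting form and 2.07 Å in the final form. How does the alkyne itself respond? C4-C3 passes from 1.23 Å in the starting form to 1.26 Å at the top of the barrier and to 1.33 Å in the final form. What does the metal do around C4? The angle Au1-C4-C3 reads 116° at the top of the barrier, against 75° in the starting form and 136° in the final form. At the top of the barrier the angle P5-Au1-C4 is 168°, in the final form 167°.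

What does all this cost? OrbMol v2 approximates ωB97M-V/def2-TZVPD; a small network trained at this level on similar steps corrected its electronic energies. The electronic energies hold no zero-point energy. The scale is gas-phase electronic energy, from the starting minimum. Getting over takes a climb of 15.5 kcal/mol to the saddle point. One starting conformer lies behind the barrier. Where does the step land? The second minimum sits 1.6 kcal/mol below the first.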